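`O=[C:4]([N:1]=[N+:7]=[N-:6])[C:9]1(C2OCCO2)CCC1>>[N:6]#[N:7].O=[C:4]=[N:1][C:9]1(C2OCCO2)CCC1`

`O=[N+]([O-])c1ccc([C:9]2([C:4](=O)[N:1]=[N+:7]=[N-:6])CCC2)cc1>>[N:6]#[N:7].O=[N+]([O-])c1ccc([C:9]2([N:1]=[C:4]=O)CCC2)cc1`

Taken from left to right as drawn, the one reaction is a Curtius rearrangement and so is the other.

What the two share: the whole reacting end. In the 1,3-dioxolan-2-yl member and in the 4-nitrophenyl member alike, the left-hand side is one molecule, an acyl azide on a cyclobutane ring. Its carbonyl carbon C4 carries the azide chain N1, N7, N6 and is bonded to the ring carbon C9. The right-hand side of each holds two molecules: dinitrogen, made of N6 and N7, and an isocyanate, with N1 on C9 and C4 between N1 and the oxygen.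

Side against side, for both: C9-N1 is a new bond. C9-C4 is lost, and N1-N7 breaks, which sets N6 and N7 apart as their own molecule. C4-N1 is single on the left and double on the right. N7-N6 is double on the left and triple on the right.

The one changed group stands on C9, a carbon whose bonds change, on both sides. On the left C9 joins it to C4, on the right to N1. In the 1,3-dioxolan-2-yl member it is the 1,3-dioxolan-2-yl group, bonded through the carbon between the two ring oxygens. That ring is five-membered. In the 4-nitrophenyl member it is the 4-nitrophenyl group, with its nitro group para to the bond to C9.

Gas phase and electronic energy are common to the four reaction energies; one definition serves both members: right-hand side less left-hand side, taken between the separate, relaxed molecules of the two sides; the four numbers rest on the structures optimised at B3LYP-D3(BJ)/def2-SVP; reaction energies are ranked with their signs, the more negative being the lower, and not ranked at 1.0 kcal/mol or less apart.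

The reaction energies at M06-2X/def2-TZVP are -58.0 kcal/mol (the 1,3-dioxolan-2-yl member) and -52.4 kcal/mol (the 4-nitrophenyl member); the two differ by 5.6 kcal/mol, with the 1,3-dioxolan-2-yl member the lower.

At ωB97M-V/def2-TZVP the reaction energy of the 1,3-dioxolan-2-yl member is -58.1 kcal/mol and that of the 4-nitrophenyl member -52.8 kcal/mol, so that the 1,3-dioxolan-2-yl member lies 5.3 kcal/mol lower.

The difference, the 4-nitrophenyl member's reaction energy less the 1,3-dioxolan-2-yl member's, is itself a reaction energy: that of a formal exchange, the 4-nitrophenyl member's reaction run forwards and the 1,3-dioxolan-2-yl member's run backwards.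

The step from M06-2X/def2-TZVP to ωB97M-V/def2-TZVP changes the reaction energy of the 1,3-dioxolan-2-yl member by -0.1 kcal/mol and that of the 4-nitrophenyl member by -0.4 kcal/mol; the difference was +5.6 kcal/mol and becomes +5.3 kcal/mol: a change of 0.3 kcal/mol.

From 203 reactions of this class 297 pairs were formed and counted: the median sizes are 0.2 kcal/mol for the shift of a reaction energy and 0.1 kcal/mol for the change of a difference; in eight pairs out of ten the change stays at 0.3 kcal/mol or less; ranking is possible at M06-2X/def2-TZVP for 143 pairs: at ωB97M-V/def2-TZVP the ranking comes out the same in 138, opposite in none, too close to call in 5; this pair was itself counted.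

On a further pair from this class, no correction is applied: the difference at M06-2X/def2-TZVP is taken over at ωB97M-V/def2-TZVP, and eight times out of ten that misses by 0.3 kcal/mol or less; in 138 of the 143 ranked pairs the lower member stays the same; one reaction energy alone shifts by 0.2 kcal/mol in the median, at least double the 0.1 kcal/mol of a difference; the 0.3 kcal/mol reflects how the differences scatter, not how accurate either level is.

The rule, applied to this pair, misses by 0.3 kcal/mol, within the 0.3 kcal/mol allowed; the 1,3-dioxolan-2-yl member stays the lower member, at M06-2X/def2-TZVP and at ωB97M-V/def2-TZVP.

How often such an estimate holds was counted on some computed cases of the class; for further cases it may hold less often.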